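The question is how high the barrier of this step is, and what that number depends on. In `CC(=O)[N-:3][N+:9](C)=[CH2:8]` the anionic N3 carries an acetyl group, the cationic N9 carries a methyl group, and C8 is a methylene end double-bonded to N9. In `C[Se][CH:7]=[CH2:6]` C7 carries the methylseleno group and C6 is a bare methylene end. The product is `C[Se][C@H:7]1[N:3](C(C)=O)[N:9](C)[CH2:8][CH2:6]1`. Two bonds form, C8-C6 and N3-C7. C8-N9 drops to a single bond, and C6-C7 drops to a single bond. The step drawn here, read from left to right, is a 1,3-dipolar cycloaddition of an azomethine imine to an alkene.

The forecaster reasoned that the selenium lone pair would push electron density to C6 and that C8 would act as the electrophilic end of the dipole. It thought this donor-acceptor pairing would bring the barrier below that of an unactivated alkene. It reasoned that the acetyl group would also make N3 a sluggish nucleophile. The forecaster pictured one carbon-carbon pi bond and the delocalized pi system of the dipole being traded for two sigma bonds. It expected the lost delocalization of the acyl-stabilized dipole to temper the energy released.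

The setting, unless another is named: electronic energy, ωB97M-V/def2-TZVP//B3LYP-D3(BJ)/def2-SVP, the gas phase, with a barrier measured from the separated molecules. The calculation gives a 9.0 kcal/mol barrier in electronic energy above the separated molecules at ωB97M-V/def2-TZVP//B3LYP-D3(BJ)/def2-SVP in the gas phase. The blind forecast of 14.0 kcal/mol for the barrier in electronic energy above the separated molecules at ωB97M-V/def2-TZVP//B3LYP-D3(BJ)/def2-SVP in the gas phase came out 5.0 kcal/mol too high.

The next kind of energy brings a 10.3 kcal/mol barrier in electronic energy with zero-point energy above the separated molecules at ωB97M-V/def2-TZVP//B3LYP-D3(BJ)/def2-SVP in the gas phase. The enthalpy of activation is the enthalpy difference between the saddle point and the starting point, so it contains the electronic energy, the zero-point energy, the thermal energy and the pressure-volume term. For this quantity the step has a 9.9 kcal/mol barrier in enthalpy above the separated molecules at ωB97M-V/def2-TZVP//B3LYP-D3(BJ)/def2-SVP in the gas phase. Free energy opens with a 23.5 kcal/mol barrier in free energy (harmonic, 1 atm) above the separated molecules at ωB97M-V/def2-TZVP//B3LYP-D3(BJ)/def2-SVP in the gas phase, and the change of standard state gives a 21.6 kcal/mol barrier in free energy (harmonic, 1 M) above the separated molecules at ωB97M-V/def2-TZVP//B3LYP-D3(BJ)/def2-SVP in the gas phase. The treatment of the low modes gives a 24.0 kcal/mol barrier in free energy (low modes after Grimme, 1 atm) above the separated molecules at ωB97M-V/def2-TZVP//B3LYP-D3(BJ)/def2-SVP in the gas phase and a 22.1 kcal/mol barrier in free energy (low modes after Grimme, 1 M) above the separated molecules at ωB97M-V/def2-TZVP//B3LYP-D3(BJ)/def2-SVP in the gas phase.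

The count can also start from the minimum that the two partners form, which gives a 12.5 kcal/mol barrier in electronic energy above the complex of the two partners at ωB97M-V/def2-TZVP//B3LYP-D3(BJ)/def2-SVP in the gas phase. That same zero gives a 12.1 kcal/mol barrier in enthalpy above the complex of the two partners at ωB97M-V/def2-TZVP//B3LYP-D3(BJ)/def2-SVP in the gas phase. For free energy it gives a 16.3 kcal/mol barrier in free energy (harmonic, 1 M) above the complex of the two partners at ωB97M-V/def2-TZVP//B3LYP-D3(BJ)/def2-SVP in the gas phase. Counted from the complex of the two partners the barrier in electronic energy at B3LYP-D3(BJ)/def2-SVP in the gas phase is 5.5 kcal/mol higher than counted from the separated molecules. The depth of the complex is no sharp number here: in a double-zeta basis close partners borrow each other's basis functions, and that lowers both the complex and the transition state by a few kcal/mol against the separated molecules.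

The path shows a reaction energy of -37.6 kcal/mol in electronic energy between the minima at the two ends of the path at B3LYP-D3(BJ)/def2-SVP in the gas phase. The step has a reaction energy of -40.6 kcal/mol in electronic energy between the minima at the two ends of the path at ωB97M-V/def2-TZVP//B3LYP-D3(BJ)/def2-SVP in the gas phase. The calculation also has a reaction energy of -50.3 kcal/mol in electronic energy between the separate, relaxed molecules of the two sides at ωB97M-V/def2-TZVP//B3LYP-D3(BJ)/def2-SVP in the gas phase. The blind forecast of -33.0 kcal/mol for the reaction energy in electronic energy between the separate, relaxed molecules of the two sides at ωB97M-V/def2-TZVP//B3LYP-D3(BJ)/def2-SVP in the gas phase came out 17.3 kcal/mol too high.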